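In `CN(C)C(=O)[CH:6]=[N+:3]=[N-:5]` the carbon C6 bears one hydrogen and the carbonyl carbon of a dimethylamide group, and it is joined to N3, which carries the formal positive charge; the terminal N5 carries the negative one. In `C/[CH:1]=[CH:9]/C=O` the double bond C1-C9 has a methyl group on C1 and an aldehyde group on C9, placed trans to one another as drawn. The product `C[C@H:1]1[C@H:9](C=O)[N:5]=[N:3][C@H:6]1C(=O)N(C)C` is a five-membered ring made of three carbons and two nitrogens. Its connectivity tells which ends have met: C6-C1 forms and N5-C9 forms, so the amide-bearing carbon is joined to the methyl-bearing carbon and the terminal nitrogen to the aldehyde-bearing carbon. Within the ring, C6-N3 drops to a single bond and C1-C9 drops to a single bond, while the two nitrogens remain doubly bonded in the drawing and the formal charges vanish. At the saddle point the reacting atoms form a ring of five atoms. The labelled equation is `CN(C)C(=O)[CH:6]=[N+:3]=[N-:5].C/[CH:1]=[CH:9]/C=O>>CN(C)C(=O)[C@@H:6]1[N:3]=[N:5][C@@H:9](C=O)[C@@H:1]1C`.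

What the drawings leave open is quantitative. How high does this saddle point lie? And how firmly is that height fixed once the geometries are held and only the description of the energy is changed?

A convention has to be set down beforehand: barriers are counted from the separated molecules; unless something else is named they are given in electronic energy, in the gas phase, at ωB97M-V/def2-TZVP//B3LYP-D3(BJ)/def2-SVP. Under that convention the cycloaddition has a barrier of 14.2 kcal/mol in electronic energy above the separated molecules at ωB97M-V/def2-TZVP//B3LYP-D3(BJ)/def2-SVP in the gas phase.

That figure is one of five available for the same stationary points. Set side by side, the barrier in electronic energy above the separated molecules in the gas phase, always with the saddle point and the minima on both sides as optimised at B3LYP-D3(BJ)/def2-SVP, comes to 9.4 kcal/mol at B3LYP-D3(BJ)/def2-SVP, 18.6 kcal/mol at B3LYP/6-31G(d), 13.0 kcal/mol at M06-2X/6-311+G(d,p), 8.6 kcal/mol at PBE0-D3(BJ)/def2-SVP and 14.2 kcal/mol at ωB97M-V/def2-TZVP. Each alternative can be referred to the method that supplied the geometries. For the first of them, going from B3LYP-D3(BJ)/def2-SVP to B3LYP/6-31G(d)//B3LYP-D3(BJ)/def2-SVP, in electronic energy in the gas phase, raises the barrier, counted from the separated molecules, by 9.2 kcal/mol. For the second, going from B3LYP-D3(BJ)/def2-SVP to M06-2X/6-311+G(d,p)//B3LYP-D3(BJ)/def2-SVP, in electronic energy in the gas phase, raises the barrier, counted from the separated molecules, by 3.6 kcal/mol. For the third, going from B3LYP-D3(BJ)/def2-SVP to PBE0-D3(BJ)/def2-SVP//B3LYP-D3(BJ)/def2-SVP, in electronic energy in the gas phase, moves the barrier, counted from the separated molecules, by 0.8 kcal/mol, which counts as about the same. These entries describe one saddle point, and this case alone provides no ground for singling out any of them.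

The surrounding medium is the remaining variable examined, with two solvents each treated by two continuum models. For acetonitrile, going from the gas phase to a conductor-like polarizable continuum model of acetonitrile at B3LYP-D3(BJ)/def2-SVP, in electronic energy, raises the barrier, counted from the separated molecules, by 2.0 kcal/mol. With the other model of that solvent, going from the gas phase to the SMD (solvation model based on density) continuum model of acetonitrile at B3LYP-D3(BJ)/def2-SVP, in electronic energy, raises the barrier, counted from the separated molecules, by 1.6 kcal/mol. Turning to toluene, going from the gas phase to a conductor-like polarizable continuum model of toluene at B3LYP-D3(BJ)/def2-SVP, in electronic energy, moves the barrier, counted from the separated molecules, by 1.0 kcal/mol, which counts as about the same. Finally, going from the gas phase to the SMD (solvation model based on density) continuum model of toluene at B3LYP-D3(BJ)/def2-SVP, in electronic energy, raises the barrier, counted from the separated molecules, by 1.4 kcal/mol.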